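An azide group on a methylene carbon and, two carbons along the chain, an aryl ring on an alkene carbon are the groups that flank the reacting atoms in `FC(F)(F)c1ccc(/[CH:8]=[CH:2]\[CH2:4][N:3]=[N+:9]=[N-:6])cc1>>FC(F)(F)c1ccc([C@@H:8]([N:6]=[N+:9]=[N-:3])[CH:2]=[CH2:4])cc1`.

The step drawn here, read from left to right, is a [3,3]-sigmatropic shift of an allylic azide (Winstein rearrangement).

The reactant is a cis alkene: C8 and C2 share the double bond, each carries one hydrogen, and the aryl ring on C8 and the azide-bearing methylene carbon C4 on C2 are drawn on the same side of it. The aryl ring is a six-membered benzene ring with a trifluoromethyl group para to C8. C4 is bonded to C2 and to N3. The azide runs from N3 through N9 to the terminal N6, with a formal positive charge on N9 and a formal negative charge on N6. In the step, the new bond N6-C8 forms at the carbon that bears the aryl ring, and N3-C4 breaks. C4-C2 rises to a double bond and C2-C8 drops to a single bond, which makes C4 the methylene end of a vinyl group on C8. In the product, N6 is the nitrogen bonded to carbon and N3 is the terminal nitrogen, with the formal negative charge on N3. C8 there bears hydrogen, the aryl ring, N6 and C2, four different groups, and it is drawn as a stereocentre of one defined configuration.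

The zero of every barrier is the reactant at its lowest located minimum; the barriers told here are electronic energies, all at B3LYP-D3(BJ)/def2-SVP; a solvent model enters by single points alone, on the geometries optimised in the gas phase. This step's barrier stands at 26.7 kcal/mol in the gas phase and at 26.0 kcal/mol in a conductor-like polarizable continuum model of toluene, a shift of -0.7 kcal/mol with the change of medium. With 140 steps of this class counted, the same change of medium shifts the barrier by -0.9 kcal/mol in the median, and by -1.4 kcal/mol to -0.4 kcal/mol in eight of ten; this step is one of the counted; it lies within that span. When a further step of the class is taken up, its barrier in the gas phase less 0.9 kcal/mol stands for the one in the conductor-like model of toluene, plus or minus 0.5 kcal/mol, the farthest that the span runs from its median; that margin is on the change of medium alone; more than half of the median shift is margin here (0.5 kcal/mol of 0.9 kcal/mol): the direction carries to a further step, the size much less so. For the step at hand, 26.7 kcal/mol less 0.9 kcal/mol gives 25.8 kcal/mol, and the calculation in the conductor-like model of toluene has 26.0 kcal/mol, and that leaves 0.2 kcal/mol, inside the margin; had nothing been taken off, 0.7 kcal/mol would lie between the two.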